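`N#CC/[CH:7]=[CH:6]/[CH2:3][SiH3:2]`

The bond Si2-C7 has to be made and the bond Si2-C3 has to be broken in `N#CC/[CH:7]=[CH:6]/[CH2:3][SiH3:2]>>N#CC[C@H:7]([CH:6]=[CH2:3])[SiH3:2]`. The step drawn here, read from left to right, is a 1,3-silyl shift of an allylsilane.

What is the starting molecule? It is an open chain. Read from the nitrogen, it runs through a cyano group, an unlabelled methylene carbon, then C7, C6 and C3, and it ends with the silyl group, whose silicon is Si2. The chain holds five carbon atoms. Its one carbon-carbon double bond, C6-C7, is drawn trans.

What sits at each reacting atom in the reactant? C3 is a methylene carbon with two hydrogens, bonded to C6 and to Si2. C6 bears one hydrogen. C7 bears one hydrogen and the cyanomethyl group. Si2 bears three hydrogens, and these three stay on it through the step. The cyano group and its methylene carbon take no part in the bonds that change.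

What becomes of the carbon-carbon bonds between the reacting atoms? C3-C6 rises to a double bond. C6-C7 drops to a single bond. The carbon atoms keep their sequence along the chain, and silicon is the one atom that changes its partner.

What is new in the product? Si2 now stands on C7, which bears the silyl group, one hydrogen, the cyanomethyl group and a vinyl group made of C6 and C3. Those four groups differ, so C7 is a stereocentre, and the product is drawn with one configuration at it. C3 is now a terminal methylene carbon.

Barriers from the reactant at its lowest located minimum, in electronic energy, in the gas phase, on geometries optimised at B3LYP-D3(BJ)/def2-SVP. The barrier of this step: 48.2 kcal/mol at M06-2X/def2-TZVP; 49.4 kcal/mol at ωB97M-V/def2-TZVP; the move, +1.2 kcal/mol. Its class, 138 steps computed alike, has a median of +1.5 kcal/mol for that change, with eight of ten from +1.1 kcal/mol to +2.0 kcal/mol: this step lies inside that span. In eight of ten or more of these steps the class's median, added to the barrier at M06-2X/def2-TZVP, gave the barrier at ωB97M-V/def2-TZVP to within 0.5 kcal/mol: on a next step of the class computed alike allow for that much. This step's own sum, 49.7 kcal/mol, misses its barrier at ωB97M-V/def2-TZVP by 0.3 kcal/mol: within the allowance; taken as it is, the barrier at M06-2X/def2-TZVP misses that at ωB97M-V/def2-TZVP by 1.2 kcal/mol; this step is itself among the 138 steps counted.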